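Let us start at the board with the forecaster's first thought: it reasoned that this step should be read backwards, as a carbene carbon inserting into a bond between carbon and hydrogen. The forecaster pictured the divalent carbon reaching for the hydrogen on its neighbour, and it reasoned that the bond between the two carbons would close in the same motion. The forecaster assumed that the insertion direction would cost little. The forecaster concluded that the forward barrier should be the energy cost of the fragmentation with a residual increment added.

Before we go on with that, let us draw what we have. The reactant is `CNC[CH2:7][CH2:1][OH:5]`. C1 carries the hydroxyl oxygen O5, the hydrogen H1 and the chain carbon C7. In the products, `[H]/[O+:5]=[C-:1]\[H]` and `CNC[CH3:7]`, C1 keeps only O5 and one hydrogen, and C7 has become the methyl end of an amine. Reading the drawing, C1-C7 breaks, C1-H1 breaks, and C7-H1 forms. The three atoms C1, H1 and C7 make up a ring of three at the transition state, with the hydrogen bridging the two carbons.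

Back to the forecaster. It reasoned that the transition state should look like the carbene and the amine side by side, so it expected a late saddle point. On the geometry, the forecaster argued that the carbene carbon would sit close to the migrating hydrogen in an insertion of this kind. It therefore expected C1-H1 to be only stretched, and it expected C7-H1 to be the longer of the two contacts to that hydrogen.

Now we let the calculation speak, geometry to begin with. We begin from C1-H1 at 1.10 Å at the reactant end of the path and C1-C7 at 1.54 Å. At the top of the path the calculation gives C7-H1 at 1.39 Å and C1-H1 at 1.25 Å and C1-C7 at 2.28 Å at the transition state. For the hydrogen between its two carbons, C1-H1 at the transition state, 1.25 Å, is shorter than C7-H1, 1.39 Å. Once the amine is released we find C7-H1 at 1.10 Å at the product end of the path.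

How far have the bonds changed at that point? A word on conventions: the charges are IAO charges and the bond orders are of Wiberg's kind, in the IAO basis. The calculation gives C7-H1 with a bond order of 0.37 at the transition state and C1-H1 with a bond order of 0.58. For the carbon skeleton it gives C1-C7 with a bond order of 0.50, and for the bond to oxygen C1-O5 with a bond order of 1.27. As a single figure for the ring, on average the three forming and breaking bonds stand at 42% of their change in bond order. As for the shape of the path, the path runs in one stage.

What happens to the charge on the two carbons? On the carbon that ends up divalent the calculation gives -0.02 e on C1 at the reactant end of the path and then -0.15 e on C1 at the transition state. On its partner it gives -0.25 e on C7 at the reactant end of the path and then -0.35 e on C7 at the transition state.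

Now we need the energies, and the convention for them: the level is B3LYP-D3(BJ)/def2-SVP in the gas phase and the energies are given in electronic energy, unless something else is named; a barrier is counted from the minimum at the reactant end of the path. The calculation gives a barrier of 80.9 kcal/mol in electronic energy above the minimum at the reactant end of the path at B3LYP-D3(BJ)/def2-SVP in the gas phase. For the whole step it gives a reaction energy of 60.3 kcal/mol in electronic energy between the minima at the two ends of the path at B3LYP-D3(BJ)/def2-SVP in the gas phase.

We can now go down the board item by item. On the height of the climb: the blind forecast of 80.0 kcal/mol for the barrier in electronic energy above the minimum at the reactant end of the path at B3LYP-D3(BJ)/def2-SVP in the gas phase came out 0.9 kcal/mol too low, which counts as a hit. On where the saddle point lies along the path: the blind forecast that the transition state would be late does not hold: the saddle point is central. On the new bond to the hydrogen: the blind forecast of 1.45 Å for C7-H1 at the transition state came out 0.06 Å too long, which counts as a hit. On the old bond to the hydrogen: the forecast of 1.30 Å for C1-H1 came out 0.05 Å too long, which counts as a hit.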